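`Br[C:4]#[N+:3][O-:9].O=C(c1ccco1)[CH:1]=[CH2:2]>>O=C(c1ccco1)[C@H:1]1[O:9][N:3]=[C:4](Br)[CH2:2]1`

`[CH:4]#[N+:3][O-:9].O=C(c1ccco1)[CH:1]=[CH2:2]>>O=C(c1ccco1)[C@H:1]1[O:9][N:3]=[CH:4][CH2:2]1`

As drawn, from left to right, either reaction is a 1,3-dipolar cycloaddition of a nitrile oxide to an alkene.

The single change between the two structures is the group on C4 of the nitrile oxide: bromine in the bromo member, hydrogen in the hydrogen member. In each nitrile oxide, C4 is triply bonded to N3, which carries a formal positive charge, and N3 is joined to O9, which carries a formal negative charge. The partner, identical in both reactions, is a vinyl ketone: C1 and C2 share a carbon-carbon double bond, C2 is the methylene end, and C1 bears a carbonyl group whose carbon is attached to a furan ring. Two bonds form in each reaction, C4-C2 and O9-C1, and no bond breaks as drawn. C4-N3, a triple bond in the nitrile oxide, stands as a double bond in the product; C2-C1, a double bond in the alkene, stands as a single bond. The varied group sits directly on C4, an atom that gains a bond. Each product is a five-membered dihydroisoxazole ring running O9, N3, C4, C2, C1. The furyl ketone stays on C1, and C4 keeps bromine in the bromo member and hydrogen in the hydrogen member.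

A barrier means, for both members, the height above the separated molecules; no structure is optimised anew for either level: the geometries are those of B3LYP-D3(BJ)/def2-SVP; the numbers compared are electronic energies in the gas phase; two barriers that lie 1.0 kcal/mol or less apart count as too close to call. At M06-2X/def2-TZVP the barrier is 9.5 kcal/mol for the bromo member and 12.4 kcal/mol for the hydrogen member; the gap is 2.9 kcal/mol, and the lower barrier is the bromo member's. For the bromo member the barrier at ωB97M-V/def2-TZVP is 6.7 kcal/mol, for the hydrogen member it is 10.5 kcal/mol; the bromo member's is the lower by 3.8 kcal/mol. With the change of level the bromo member's barrier moves by -2.8 kcal/mol and the hydrogen member's by -1.9 kcal/mol; the gap, the hydrogen member's barrier less the bromo member's, goes from +2.9 kcal/mol to +3.8 kcal/mol: a move of 0.9 kcal/mol. For the 865 pairs counted in this class, which 961 reactions make up, the sizes of the moves have these medians: 3.1 kcal/mol for a barrier, 0.2 kcal/mol for a gap; for eight of ten gaps the move is 0.6 kcal/mol or less; where the gap is called at M06-2X/def2-TZVP, in 479 pairs, the order holds at ωB97M-V/def2-TZVP in 462, turns in none and is too close to call in 17; the count takes in this pair too. Turning to a further pair of the class, the gap at ωB97M-V/def2-TZVP is usually found within 0.6 kcal/mol of the gap at M06-2X/def2-TZVP; against a gap's 0.2 kcal/mol, a barrier's own median move is 3.1 kcal/mol: twice as much or more; none of these numbers says how accurate either level is. The gap of this pair moves by 0.9 kcal/mol, which lies beyond the 0.6 kcal/mol that covers eight cases of ten; the order of the two holds, with the bromo member the lower at M06-2X/def2-TZVP as at ωB97M-V/def2-TZVP.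

How often such an estimate holds was counted on some computed cases of the class; for further cases it may hold less often.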